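Notes to self on one cycloaddition, `CC(=O)O/[CH:7]=[CH:6]/[CH:3]=[CH2:1].COC(=O)[CH:8]=[CH2:5]>>COC(=O)[C@H:8]1[CH2:1][CH:3]=[CH:6][C@H:7](OC(C)=O)[CH2:5]1`. Start with what sits where. The diene `[CH2:1]=[CH:3]/[CH:6]=[CH:7]/OC(C)=O` runs C7, C6, C3, C1. C7 carries the acetoxy group through its oxygen, and C1 is a plain methylene end. The dienophile `[CH2:5]=[CH:8]C(=O)OC` is the C8-C5 alkene, with the methyl ester on C8 and a methylene group at C5.

The bookkeeping is quick. C1-C8 forms and C7-C5 forms, so a six-membered carbon ring closes. C3-C6 rises to a double bond. C1-C3 drops to a single bond, and so do C6-C7 and C8-C5. The saddle point studied is the exo one, with the methyl ester's carbonyl group s-cis to the C8-C5 double bond, and its reacting atoms form a ring of six.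

Now the estimate made from the structures alone. The forecaster reasoned that the acetoxy oxygen feeds electron density into the diene and pushes up its highest occupied orbital. It reasoned that the ester pulls down the lowest empty orbital of the dienophile. The forecaster expected the exo approach to cost slightly more than its alternative, and it thought the s-cis ester would partly make up for that. For the reaction energy, the forecaster argued that three pi bonds are traded for two sigma bonds and one new pi bond. It expected this trade to release a lot of energy, and it pictured the ring as comfortable for both substituents.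

Convention for everything below: energies are given in electronic energy at ωB97M-V/def2-TZVP//B3LYP-D3(BJ)/def2-SVP in the gas phase, unless something else is named, and a barrier is counted from the separated molecules. For the climb to the saddle point, the calculation finds a 17.4 kcal/mol barrier in electronic energy above the separated molecules at ωB97M-V/def2-TZVP//B3LYP-D3(BJ)/def2-SVP in the gas phase. On that height, the blind forecast of 18.0 kcal/mol for the barrier in electronic energy above the separated molecules at ωB97M-V/def2-TZVP//B3LYP-D3(BJ)/def2-SVP in the gas phase lies 0.6 kcal/mol over the calculated value and counts as a hit. Across the whole step there is a reaction energy in electronic energy between the separate, relaxed molecules of the two sides at ωB97M-V/def2-TZVP//B3LYP-D3(BJ)/def2-SVP in the gas phase that comes to -47.7 kcal/mol. The blind forecast of -40.0 kcal/mol for the reaction energy in electronic energy between the separate, relaxed molecules of the two sides at ωB97M-V/def2-TZVP//B3LYP-D3(BJ)/def2-SVP in the gas phase lies 7.7 kcal/mol over the calculated value.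

Same geometries, other levels: the barrier in electronic energy above the separated molecules in the gas phase, always with the saddle point and the minima on both sides as optimised at B3LYP-D3(BJ)/def2-SVP, comes to 10.9 kcal/mol at B3LYP-D3(BJ)/def2-SVP, 15.1 kcal/mol at B3LYP-D3(BJ)/def2-TZVP, 9.2 kcal/mol at PBE0-D3(BJ)/def2-SVP, 12.1 kcal/mol at PBE0-D3(BJ)/def2-TZVP and 17.4 kcal/mol at ωB97M-V/def2-TZVP. The shifts against the geometry's own level come one by one. For the same functional, set against B3LYP-D3(BJ)/def2-SVP, B3LYP-D3(BJ)/def2-TZVP//B3LYP-D3(BJ)/def2-SVP raises the barrier, counted from the separated molecules, by 4.1 kcal/mol, both in electronic energy in the gas phase. Changing the functional alone, set against B3LYP-D3(BJ)/def2-SVP, PBE0-D3(BJ)/def2-SVP//B3LYP-D3(BJ)/def2-SVP lowers the barrier, counted from the separated molecules, by 1.7 kcal/mol, both in electronic energy in the gas phase. With both changed, set against B3LYP-D3(BJ)/def2-SVP, PBE0-D3(BJ)/def2-TZVP//B3LYP-D3(BJ)/def2-SVP raises the barrier, counted from the separated molecules, by 1.2 kcal/mol, both in electronic energy in the gas phase.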